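Question: the diene `FC(F)(F)/[CH:4]=[CH:3]/[CH:9]=[CH2:7]` and the alkene `O=[N+]([O-])[CH:6]=[CH2:8]` can join in four ways; which bonds does each way make, what does each transition state look like, and how do the four barriers compare?

All four paths share the starting molecules and the kind of change. Two new carbon-carbon bonds close a six-membered carbocycle. In every path C9-C3 rises to a double bond, while C7-C9, C3-C4 and the alkene bond between C6 and C8 each go to a single bond. In every path the reacting atoms form a ring of six atoms at the saddle point.

The fork lies in which end of the alkene meets which end of the diene. C4 bears the trifluoromethyl group and C6 bears the nitro group. In the two meta paths C7-C6 forms and C4-C8 forms, as in `FC(F)(F)/[CH:4]=[CH:3]/[CH:9]=[CH2:7].O=[N+]([O-])[CH:6]=[CH2:8]>>O=[N+]([O-])[C@@H:6]1[CH2:7][CH:9]=[CH:3][C@@H:4](C(F)(F)F)[CH2:8]1`. In the two ortho paths C7-C8 forms and C4-C6 forms, which puts the two groups on neighbouring ring carbons, as in `O=[N+]([O-])[C@@H:6]1[CH2:8][CH2:7][CH:9]=[CH:3][C@@H:4]1C(F)(F)F`. Each pairing comes in an endo and an exo form, and these give the two relative configurations at C4 and C6. What is open: how long are the new bonds at each saddle point, how far have they come, how high is each barrier?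

Now the geometries. In the exo meta case, C4-C8 at the transition state of the exo meta path, 2.15 Å, is shorter than C7-C6, 2.41 Å. In the endo meta case, C4-C8 at the transition state of the endo meta path, 2.17 Å, is shorter than C7-C6, 2.38 Å. With the other pairing, C4-C6 at the transition state of the endo ortho path, 2.42 Å, is longer than C7-C8, 2.12 Å. Likewise, C4-C6 at the transition state of the exo ortho path, 2.46 Å, is longer than C7-C8, 2.11 Å.

How far have the bonds come? Here by bond order is meant the Wiberg bond order in the IAO basis, at B3LYP-D3(BJ)/def2-SVP. On this scale C7-C6 has covered 27% of the way to its product bond order at the transition state of the exo meta path, and C4-C8 has covered 39% of the way to its product bond order. For the endo meta form, C7-C6 has covered 27% of the way to its product bond order at the transition state of the endo meta path, and C4-C8 has covered 39% of the way to its product bond order. For the endo ortho form, C7-C8 has covered 42% of the way to its product bond order at the transition state of the endo ortho path, and C4-C6 has covered 25% of the way to its product bond order. For the exo ortho form, C7-C8 has covered 42% of the way to its product bond order at the transition state of the exo ortho path, and C4-C6 has covered 26% of the way to its product bond order. As for the place of the saddle points, the transition state is early in all four paths.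

Now the energies: barriers are counted from the separated molecules; unless something else is named they are given in electronic energy, in the gas phase, at ωB97M-V/def2-TZVP//B3LYP-D3(BJ)/def2-SVP. The calculation gives a 16.4 kcal/mol barrier in electronic energy above the separated molecules at ωB97M-V/def2-TZVP//B3LYP-D3(BJ)/def2-SVP in the gas phase on the exo meta path. Its endo partner has a 15.7 kcal/mol barrier in electronic energy above the separated molecules at ωB97M-V/def2-TZVP//B3LYP-D3(BJ)/def2-SVP in the gas phase on the endo meta path. Turning to the other pairing, the barrier in electronic energy above the separated molecules at ωB97M-V/def2-TZVP//B3LYP-D3(BJ)/def2-SVP in the gas phase on the endo meta path, 15.7 kcal/mol, is lower than that on the endo ortho path, 16.8 kcal/mol. In the computed series, the highest barrier in electronic energy above the separated molecules at ωB97M-V/def2-TZVP//B3LYP-D3(BJ)/def2-SVP in the gas phase in the series is 18.1 kcal/mol, on the exo ortho path. The four values span a range of 2.4 kcal/mol between the lowest and the highest value of the barrier in electronic energy above the separated molecules at ωB97M-V/def2-TZVP//B3LYP-D3(BJ)/def2-SVP in the gas phase in the series.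

For the verdict, the barrier in electronic energy above the separated molecules at ωB97M-V/def2-TZVP//B3LYP-D3(BJ)/def2-SVP in the gas phase of the endo meta path and that of the exo meta path lie 0.7 kcal/mol apart, which counts as about the same. Accordingly, the endo meta path and the exo meta path lie too close to name a winner.

The product side remains: in rising order of the reaction energy in electronic energy between the separate, relaxed molecules of the two sides at ωB97M-V/def2-TZVP//B3LYP-D3(BJ)/def2-SVP in the gas phase: the exo meta path, -52.0 kcal/mol, and the endo meta path, -51.6 kcal/mol, about the same; the exo ortho path, -50.2 kcal/mol; the endo ortho path, -47.8 kcal/mol. Does the reaction energy go along with the barrier here? Among the four paths, in three of the four pairs that differ in both, the lower barrier in electronic energy above the separated molecules at ωB97M-V/def2-TZVP//B3LYP-D3(BJ)/def2-SVP in the gas phase goes with the lower reaction energy between the separate, relaxed molecules of the two sides, in the other one with the higher.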